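In `COCC[S:6]C` the sulfur S6 carries a methyl group and a methoxyethyl chain, and the ether oxygen of that chain stands two carbons away from S6. In `N#C[CH2:4][Br:9]` the methylene carbon C4 carries a cyano group and the bromine Br9 besides its two hydrogens. The reaction as drawn is `COCC[S:6]C.N#C[CH2:4][Br:9]>>COCC[S@@+:6](C)[CH2:4]C#N.[Br-:9]`. The step drawn here, read from left to right, is a bimolecular alkylation of a sulfide by an alkyl halide to a sulfonium salt. S6-C4 forms and C4-Br9 breaks, so S6 ends up with three carbon substituents and a formal positive charge, while Br9 leaves as bromide with a formal negative charge.

From these structures the forecaster reasoned that S6 would attack C4 from the side opposite Br9. The forecaster thought that the methoxyethyl chain would lower the nucleophilicity of the sulfur only slightly. The cyano group on C4 was thought to be the decisive feature, and the forecaster reasoned that conjugation with it would stabilise the transition state. Bromide should leave readily, and the forecaster argued that the polar medium should stabilise the developing ion pair. A single transition state with no intermediate was expected. The forecaster reasoned that bond making and bond breaking would proceed in step. That transition state should lie near the middle of the path. A single figure was guessed for the barrier from the complex of the two partners.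

For the energies of the path, unless something else is named, an energy here is an electronic energy at B3LYP-D3(BJ)/ma-def2-SVP (with p functions on hydrogen) in a conductor-like polarizable continuum model of acetonitrile, and a barrier is counted from the complex of the two partners; the geometries were optimised in that medium too. The bond orders are of Wiberg's kind, in the IAO basis. For the two bonds at C4, at 2% of the stretch of the path in which the bonds change the electronic energy at B3LYP-D3(BJ)/ma-def2-SVP (with p functions on hydrogen) in a conductor-like polarizable continuum model of acetonitrile is 3.1 kcal/mol above the complex of the two partners, with S6-C4 at 2.92 Å (bond order 0.06), C4-Br9 at 2.05 Å (0.88). On the shape of the path, the blind forecast that the path would run in one stage holds: along the path the bonds change in one stage.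

Where does the transition state lie? The transition state lies at 48% of the stretch of the path in which the bonds change. How far have S6-C4 and C4-Br9 come at that point? At 48% of the stretch of the path in which the bonds change the electronic energy at B3LYP-D3(BJ)/ma-def2-SVP (with p functions on hydrogen) in a conductor-like polarizable continuum model of acetonitrile is 13.0 kcal/mol above the complex of the two partners, with S6-C4 at 2.47 Å (bond order 0.39), C4-Br9 at 2.50 Å (0.44). The blind forecast that the transition state would be central holds: judged by how far the bond changes have come at the transition state, 47% on average (under 40% early, over 60% late), the transition state is central; the per cent of the stretch says where it lies on the way, which is another measure.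

Do S6-C4 and C4-Br9 change together or one after the other? S6-C4 reaches half of its change at 56% of the stretch of the path in which the bonds change; C4-Br9 reaches half of its change at 44% of that stretch. The blind forecast that the two bonds would change together along the path has the numbers leaning against it: they put the breaking of C4-Br9 ahead of the forming of S6-C4, though not by enough on every measure for a firm call.

In the calculation the transition state carries a 21.1 kcal/mol barrier in electronic energy above the complex of the two partners at ωB97M-V/def2-TZVP//B3LYP-D3(BJ)/ma-def2-SVP (with p functions on hydrogen) in a conductor-like polarizable continuum model of acetonitrile. Beside it stands a 13.0 kcal/mol barrier in electronic energy above the complex of the two partners at B3LYP-D3(BJ)/ma-def2-SVP (with p functions on hydrogen) in a conductor-like polarizable continuum model of acetonitrile. The blind forecast of 14.0 kcal/mol for the barrier in electronic energy above the complex of the two partners at B3LYP-D3(BJ)/ma-def2-SVP (with p functions on hydrogen) in a conductor-like polarizable continuum model of acetonitrile lies 1.0 kcal/mol over the calculated value and counts as a hit.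

Turning again to S6-C4 and C4-Br9, at 74% of the stretch of the path in which the bonds change the electronic energy at B3LYP-D3(BJ)/ma-def2-SVP (with p functions on hydrogen) in a conductor-like polarizable continuum model of acetonitrile is 7.9 kcal/mol above the complex of the two partners, with S6-C4 at 2.20 Å (bond order 0.68), C4-Br9 at 2.75 Å (0.17). The point at 74% of that stretch is not the path's end: its energy stands 16.6 kcal/mol above the minimum at the product end of the path. The calculation gives a reaction energy of -8.7 kcal/mol in electronic energy between the minima at the two ends of the path at B3LYP-D3(BJ)/ma-def2-SVP (with p functions on hydrogen) in a conductor-like polarizable continuum model of acetonitrile.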